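Start with the groups at the reacting atoms, as you can read them off the drawing: `C[C:6]([CH:3]=[CH2:8])=[CH2:2].O=C[CH:9]=[CH2:4]>>C[C:6]1=[CH:3][CH2:8][CH2:4][C@@H:9](C=O)[CH2:2]1`. As drawn, from left to right, this step is a Diels-Alder reaction.

What does the diene `[CH2:8]=[CH:3][C:6](=[CH2:2])C` carry? Its four-carbon chain runs C2, C6, C3, C8, with double bonds at C6-C2 and C8-C3 and a single bond at C3-C6 between them. A methyl group sits on C6, an inner carbon of that chain, and C3 bears one hydrogen. The two ends, C2 and C8, are unsubstituted methylene carbons. And the partner `[CH2:4]=[CH:9]C=O`? It has one carbon-carbon double bond, C4-C9. C4 is a methylene end, and C9 bears one hydrogen and the aldehyde group, whose carbon-oxygen double bond stays untouched in this step.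

Which bonds change? Two new bonds form, both between the molecules. C8-C4 forms between two methylene ends. C2-C9 forms between the other methylene end of the diene and the carbon that bears the aldehyde group. Inside the diene, C6-C2 drops to a single bond. C8-C3 drops to a single bond as well, and C3-C6 rises to a double bond. In the partner, C4-C9 drops to a single bond. The transition state of this step is exo, with the aldehyde's carbonyl group s-cis to the C4-C9 double bond, and at that saddle point the reacting atoms form a ring of six atoms.

What is new in the product `C[C:6]1=[CH:3][CH2:8][CH2:4][C@@H:9](C=O)[CH2:2]1`? It has a ring of six carbons with one double bond, C3-C6, and the methyl group on C6 stands on that double bond, while C9 is a stereocentre as drawn and carries the aldehyde group.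

On geometries from B3LYP-D3(BJ)/def2-SVP throughout: electronic energies in the gas phase, with barriers from the separated molecules. This step's barrier is 11.3 kcal/mol at B3LYP-D3(BJ)/def2-SVP and 15.0 kcal/mol at B3LYP-D3(BJ)/def2-TZVP: it moves by +3.7 kcal/mol. Among the 3,831 steps of its class computed alike the median move is +4.1 kcal/mol; between +3.3 kcal/mol and +5.1 kcal/mol lie eight of ten: this step lies inside that span. A next step of this class computed alike: its barrier at B3LYP-D3(BJ)/def2-SVP plus the class's median, give or take 1.0 kcal/mol, is what to expect at B3LYP-D3(BJ)/def2-TZVP: it held in eight of ten or more of these steps. On this step itself 11.3 kcal/mol with the median added gives 15.4 kcal/mol, 0.4 kcal/mol from the 15.0 kcal/mol at B3LYP-D3(BJ)/def2-TZVP: within that allowance.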